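`COC(=O)O[C:7](=[CH2:8])[CH2:4][O:5][C:9]#[N:3]>>COC(=O)O[C:7]([CH2:8][N:3]=[C:9]=[O:5])=[CH2:4]`

`C[Si](C)(C)[C:7](=[CH2:8])[CH2:4][O:5][C:9]#[N:3]>>C[Si](C)(C)[C:7]([CH2:8][N:3]=[C:9]=[O:5])=[CH2:4]`

The two reactions shown share their class: either one, taken from left to right as drawn, is a [3,3]-sigmatropic rearrangement of an allylic cyanate or thiocyanate to an isocyanate or isothiocyanate.

The methoxycarbonyloxy member and the trimethylsilyl member share the same labelled atoms and the same change among them. On the left-hand side of each, the methylene carbon C4 is bonded to O5, O5 is bonded to C9, and C9 carries a triple bond to N3, which makes a cyanate. C4 is also bonded to C7, and C7 carries a double bond to the terminal methylene carbon C8. On the right-hand side of each, C8 is bonded to N3, the chain N3, C9 and O5 is an isocyanate group, and C4 is now the terminal methylene carbon. The new bond N3-C8 forms and O5-C4 breaks. C9-O5 rises to a double bond, N3-C9 is a double bond in place of a triple bond, C4-C7 rises to a double bond, and C7-C8 drops to a single bond. The one group that is changed sits on C7. In the methoxycarbonyloxy member, C7 carries a methoxycarbonyloxy group through an oxygen atom, and in the trimethylsilyl member it carries a trimethylsilyl group through silicon. On both sides of each reaction this group stands directly on C7, an atom whose bonds change.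

The four numbers rest on the structures optimised in the gas phase; a difference of 1.0 kcal/mol or less is too close to call; above that, the lower reaction energy is the more negative or less positive one; the level B3LYP-D3(BJ)/def2-SVP and electronic energy are common to the four reaction energies; either member's reaction energy is a difference between the reactant and the product, each at its lowest located minimum: right-hand side less left-hand side. For the reaction energy in the gas phase the calculation returns -31.5 kcal/mol for the methoxycarbonyloxy member and -30.0 kcal/mol for the trimethylsilyl member: the methoxycarbonyloxy member is lower in reaction energy by 1.5 kcal/mol. The reaction energies in a conductor-like polarizable continuum model of acetonitrile are -28.7 kcal/mol (the methoxycarbonyloxy member) and -26.4 kcal/mol (the trimethylsilyl member); the two differ by 2.3 kcal/mol, with the methoxycarbonyloxy member the lower. The trimethylsilyl member's reaction energy less the methoxycarbonyloxy member's equals the energy of an exchange on paper, in which the trimethylsilyl member's reaction runs forwards and the methoxycarbonyloxy member's backwards. The shifts from the gas phase to the conductor-like model of acetonitrile are +2.8 kcal/mol (the methoxycarbonyloxy member) and +3.6 kcal/mol (the trimethylsilyl member): the difference goes from +1.5 kcal/mol to +2.3 kcal/mol, a change of 0.8 kcal/mol. For 205 pairs from 147 reactions of the class, a reaction energy shifts by 2.8 kcal/mol in the median, a difference by 0.5 kcal/mol (sizes only); eight in ten differences change by 1.0 kcal/mol at most; 151 pairs can be ranked in the gas phase, and in the conductor-like model of acetonitrile the ranking is unchanged in 136, reversed in none and lost, as too close, in 15; this pair is part of that count. For a pair of the class that was not counted, the difference in the conductor-like model of acetonitrile can be put equal to the one in the gas phase, a rule that is off by 1.0 kcal/mol or less eight times out of ten; the lower member stays the lower in 136 of 151 pairs that can be ranked; the 0.5 kcal/mol of a difference compares with 2.8 kcal/mol for a reaction energy on its own: at least double; the accuracy of the continuum model is not what these counts test. This pair's own difference changes by 0.8 kcal/mol between the two settings, within the rule's 1.0 kcal/mol; the ranking is the same both times: the methoxycarbonyloxy member lies lower in the gas phase and in the conductor-like model of acetonitrile.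

How often such an estimate holds was counted on some computed cases of the class; for further cases it may hold less often.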